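The question: by how much, and which way, is the barrier of the step `O=[CH:3][O:9][CH2:5][OH:8]>>[O:9]=[CH2:5].O=[CH:3][OH:8]` corrected, and what margin does a further step of its class need?

A formyl group and a hydroxyl group sit at the two ends of the reactant `O=[CH:3][O:9][CH2:5][OH:8]`, with the bridging oxygen O9 and the methylene carbon C5 between them. A class here gathers steps in which the same bonds change; in this step a carbon-oxygen bond forms, two carbon-oxygen bonds break and a carbon-oxygen single bond becomes a double bond; its fellow members are steps that start from one molecule, from two public data sets, recomputed here. The class takes in which changing bonds share an atom and leaves out all else in a structure; in size the members go up to 10 non-hydrogen atoms.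

The reactant is hydroxymethyl formate, a chain of five non-hydrogen atoms. The formyl carbon C3 bears a double-bonded oxygen and one hydrogen, and its third neighbour is O9. C5 bears two hydrogens and stands between O9 and the hydroxyl oxygen O8, which bears one hydrogen. The two bonds that break are C3-O9, between the formyl carbon and the bridging oxygen, and C5-O8, between the methylene carbon and the hydroxyl oxygen. The bond that forms, C3-O8, joins the hydroxyl oxygen to the formyl carbon. C5-O9 rises to a double bond. At the saddle point C3, O9, C5 and O8 form a ring of four atoms, with carbon and oxygen in turn. One molecule gives two: formaldehyde `[CH2:5]=[O:9]`, in which O9 is the carbonyl oxygen on C5, and formic acid `O=[CH:3][OH:8]`, in which C3 now bears the hydroxyl group of O8.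

The two barriers told here count from the minimum at the reactant end of the path; in this class one molecule passes through the saddle point; all at B3LYP-D3(BJ)/def2-SVP, geometries and harmonic frequencies too, as an ideal gas at 298.15 K and 1 atm. From electronic to Gibbs free energy a barrier adds three changes: zero-point energy, thermal enthalpy, and entropy times minus the temperature. A correction of -1.5 kcal/mol leads from this step's barrier of 53.7 kcal/mol in electronic energy to 52.2 kcal/mol in free energy. Four in five of 110 counted steps of the class show a correction from -3.4 kcal/mol to -0.9 kcal/mol, median -2.1 kcal/mol; this step's correction lies inside that range. With only the electronic barrier of a further step in hand: take off 2.1 kcal/mol, keep 1.3 kcal/mol as margin; at least four of five counted steps lay inside. On this step the rule predicts 51.6 kcal/mol, the calculation finds 52.2 kcal/mol, 0.6 kcal/mol away, inside the margin.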